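We have `CO[C:3]1=[CH:1][CH2:13][CH2:6][CH:7]=[C:5]1C.N#C/[CH:4]=[CH:12]\C#N>>CO[c:3]1[cH:1][cH:13][cH:6][cH:7][c:5]1C.N#C[CH2:4][CH2:12]C#N` on the board. C3 carries the methoxy group and C5, its ring neighbour, carries the methyl group. C1 and C7 are the ring carbons next to them, and each is double-bonded to its substituted neighbour. C13 and C6 are the two saturated ring carbons, bonded to each other. On the other molecule, C4 and C12 each carry a cyano group, and C4-C12 is the double bond between them.

Now we follow the hydrogens. H13-C13 and C6-H6 break, H13-C4 forms, and H6-C12 forms. C4-C12 drops to a single bond, and the ring ends up as the one drawn on the right.

As drawn, from left to right, this step is a transfer of two hydrogens from a dihydroarene to an alkene, drawn as one step.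

How high is the saddle point of this step, and which number do we call its barrier? Which kind of energy do we quote, and from which zero do we count?

Let us fix a convention: what follows is electronic energy at ωB97M-V/def2-TZVP on geometries from B3LYP-D3(BJ)/def2-SVP in the gas phase, with each barrier counted from the separated molecules, wherever nothing else is named. The saddle point stands at a barrier of 27.3 kcal/mol above the separated molecules, in electronic energy at ωB97M-V/def2-TZVP//B3LYP-D3(BJ)/def2-SVP in the gas phase.

Now we go along the kinds of energy, keeping the same zero. Next on the board comes a barrier of 24.2 kcal/mol above the separated molecules, in electronic energy with zero-point energy at ωB97M-V/def2-TZVP//B3LYP-D3(BJ)/def2-SVP in the gas phase.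

By the enthalpy of activation we mean the difference in heat content between the saddle point and the starting molecules, with vibrational and thermal energy counted in.

For this saddle point we write down a barrier of 24.0 kcal/mol above the separated molecules, in enthalpy at ωB97M-V/def2-TZVP//B3LYP-D3(BJ)/def2-SVP in the gas phase. Then we reach a barrier of 36.7 kcal/mol above the separated molecules, in free energy (harmonic, 1 atm) at ωB97M-V/def2-TZVP//B3LYP-D3(BJ)/def2-SVP in the gas phase. The treatment of the low modes brings a barrier of 37.6 kcal/mol above the separated molecules, in free energy (low modes after Grimme, 1 atm) at ωB97M-V/def2-TZVP//B3LYP-D3(BJ)/def2-SVP in the gas phase. The standard state is the next thing to vary, and there we find a barrier of 34.8 kcal/mol above the separated molecules, in free energy (harmonic, 1 M) at ωB97M-V/def2-TZVP//B3LYP-D3(BJ)/def2-SVP in the gas phase. With both treatments in place, the calculation arrives at a barrier of 35.7 kcal/mol above the separated molecules, in free energy (low modes after Grimme, 1 M) at ωB97M-V/def2-TZVP//B3LYP-D3(BJ)/def2-SVP in the gas phase.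

From where else can we count? The two partners also form a complex, a minimum at the reactant end of the path, and that gives us a second zero. On that zero we have a barrier of 34.2 kcal/mol above the complex of the two partners, in electronic energy at ωB97M-V/def2-TZVP//B3LYP-D3(BJ)/def2-SVP in the gas phase. The free-energy line on this zero shows a barrier of 32.2 kcal/mol above the complex of the two partners, in free energy (harmonic, 1 M) at ωB97M-V/def2-TZVP//B3LYP-D3(BJ)/def2-SVP in the gas phase.

One more gap between the two zeros goes on the board. Counted from the complex of the two partners the barrier in electronic energy at B3LYP-D3(BJ)/def2-SVP in the gas phase is 9.9 kcal/mol higher than counted from the separated molecules. One caution: in a basis of this size each partner borrows the other's basis functions once the two are close, which lowers the complex and the transition state by a few kcal/mol against the separated molecules (basis-set superposition).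

Where does the step lead? The step has a reaction energy that comes to -40.1 kcal/mol between the minima at the two ends of the path, in electronic energy at ωB97M-V/def2-TZVP//B3LYP-D3(BJ)/def2-SVP in the gas phase. The geometry level shows a reaction energy that comes to -38.2 kcal/mol between the minima at the two ends of the path, in electronic energy at B3LYP-D3(BJ)/def2-SVP in the gas phase.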